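Start with the reactant `C[C:7](C)=[CH:2][NH:6][C:8](C)(C)[NH2:9]`. C7 carries two methyl groups and is doubly bonded to C2, which bears one hydrogen. C2 is bonded to N6, a nitrogen with one hydrogen, and N6 is bonded to C8. C8 carries two methyl groups and the primary amino nitrogen N9.

What must happen on the way to `C[C:7](C)(/[CH:2]=[NH+:6]\[C-:8](C)C)[NH2:9]`? The amino group moves from one dimethyl-substituted carbon to the other. C7-N9 forms. C8-N9 breaks. In the product as drawn, C7 is singly bonded to C2, C2 is doubly bonded to N6, N6 has a formal positive charge, and C8 has a formal negative charge next to it.

What would one expect from these structures alone? The forecaster pictured a closed loop of electrons in which the lone pair on N9 attacks C7 and the electrons of the breaking bond stay on C8, but that bookkeeping is mistaken: if N9 attacks with its lone pair, the electrons of the breaking bond must go to N9. The forecaster reasoned that leaving a negative charge on a carbon with two methyl groups should be costly, and that a product with separated charges would get no help from a surrounding medium. It reasoned that the methyl groups on C7 should resist the attack of N9. From this cost the forecaster concluded that the saddle point should come late. The forecaster thought of the amine lone pair as the driving nucleophile, so it expected bond making to run in front of bond breaking. It expected both changes to belong to one continuous motion with no resting place between them.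

Two conventions come in before any number. For the energies, unless something else is named, an energy here is an electronic energy at B3LYP-D3(BJ)/def2-SVP in the gas phase, and a barrier is counted from the minimum at the reactant end of the path. For the bonds, the bond orders are of Wiberg's kind, in the IAO basis.

Where do N9 and its two carbon partners stand at the start of the stretch? In the calculation, at 2% of the stretch of the path in which the bonds change the electronic energy at B3LYP-D3(BJ)/def2-SVP in the gas phase is 47.0 kcal/mol above the minimum at the reactant end of the path, with C7-N9 at 2.21 Å (bond order 0.10), C8-N9 at 1.46 Å (0.99).

How high is the top? The path passes over a 72.0 kcal/mol barrier in electronic energy above the minimum at the reactant end of the path at B3LYP-D3(BJ)/def2-SVP in the gas phase. A single-point energy on the same geometries yields a 69.1 kcal/mol barrier in electronic energy above the minimum at the reactant end of the path at ωB97M-V/def2-TZVP//B3LYP-D3(BJ)/def2-SVP in the gas phase. On the height, the blind forecast of 47.0 kcal/mol for the barrier in electronic energy above the minimum at the reactant end of the path at B3LYP-D3(BJ)/def2-SVP in the gas phase came out 25.0 kcal/mol too low.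

Where along the stretch does that top lie? The transition state comes at 45% of the stretch of the path in which the bonds change. The blind forecast that the transition state would be late does not hold: judged by how far the bond changes have come, the transition state is central.

Which of the two bonds to N9 is the one to watch at the saddle point? There, C7-N9 is further along than C8-N9 at the transition state. Now the sequence over the whole path: the blind forecast that C7-N9 would change before C8-N9 along the path holds: along the path C7-N9 changes before C8-N9.

What remains is the product end, where the thing to look at is again the pair of distances from N9 to C7 and to C8. The computed path shows that at 100% of the stretch of the path in which the bonds change the electronic energy at B3LYP-D3(BJ)/def2-SVP in the gas phase is 53.2 kcal/mol above the minimum at the reactant end of the path, with C7-N9 at 1.46 Å (bond order 1.00), C8-N9 at 2.23 Å (0.14).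

Is there any pause between the two ends? As to the shape of the profile, the blind forecast that the path would run in one stage holds: the path has a single stage.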